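Both reactions start from a nitrile sulfide, `FC(F)[C:6]#[N+:1][S-:3]` in one member and `N#CC[C:6]#[N+:1][S-:3]` in the other, and both meet the same alkene, `[CH2:9]=[C:5](C=O)CC`. The alkene carbon C5 bears an ethyl group and an aldehyde group, and its partner C9 is a terminal methylene end. In the product C6-C5 and S3-C9 are new bonds, C5-C9 drops to a single bond, C6-N1 drops to a double bond, and a five-membered ring closes through C5, C6, N1, S3 and C9.

What differs? Only the group on C6, an atom that gains a bond in this step. The difluoromethyl group puts two fluorine atoms on the carbon attached to C6. The cyanomethyl group holds its cyano group one methylene away from C6.

What should that do to the barrier? The forecaster reasoned that the aldehyde would make the alkene electron-poor. It argued that the barrier should then depend on how much electron density the dipole could push toward the alkene. Both groups on C6 were expected to withdraw electrons. The forecaster judged that the difluoromethyl group would drain C6 directly, and it thought the methylene would weaken the pull of the cyano group. It concluded that the cyanomethyl member should have the lower barrier. The gap between the two was expected to stay modest, since both groups would withdraw and the alkene would be the same.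

What follows is electronic energy at ωB97M-V/def2-TZVP on geometries from B3LYP-D3(BJ)/def2-SVP in the gas phase wherever nothing else is named, with each barrier counted from the separated molecules. On the order of the two members, the blind forecast that the cyanomethyl member would have the lower barrier holds: the barrier in electronic energy above the separated molecules at ωB97M-V/def2-TZVP//B3LYP-D3(BJ)/def2-SVP in the gas phase for the difluoromethyl member, 3.3 kcal/mol, is higher than that for the cyanomethyl member, 1.2 kcal/mol. The blind forecast of 1.5 kcal/mol for the gap by which the cyanomethyl member would lie below the other, both barriers taken in electronic energy above the separated molecules at ωB97M-V/def2-TZVP//B3LYP-D3(BJ)/def2-SVP in the gas phase, came out 0.6 kcal/mol too small, which counts as a hit. Read from one member to the other, the barrier in electronic energy above the separated molecules at ωB97M-V/def2-TZVP//B3LYP-D3(BJ)/def2-SVP in the gas phase of the difluoromethyl member lies 2.1 kcal/mol above that of the cyanomethyl member.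

How far has each member come at its transition state? By bond order is meant the Wiberg bond order in the IAO basis, at B3LYP-D3(BJ)/def2-SVP. The group stands on C6. The bond to ask about is C6-C5, and then S3-C9 at the sulfur end. Across the pair, the two members are about the same in the mean share of their change in bond order that the two forming bonds have made, the share of its change in bond order that C6-C5 has made, the share of its change in bond order that S3-C9 has made and the synchronicity, all at the transition state. The transition state is early in both members.

Where does the step end? Each member closes to its ring, `CC[C@@]1(C=O)CSN=C1C(F)F` and `CC[C@@]1(C=O)CSN=C1CC#N`. The reaction energy in electronic energy between the separate, relaxed molecules of the two sides at ωB97M-V/def2-TZVP//B3LYP-D3(BJ)/def2-SVP in the gas phase for the cyanomethyl member, -52.5 kcal/mol, is higher than that for the difluoromethyl member, -55.7 kcal/mol.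

How far does the difference between the barriers hang on the method? The method used for the geometries gives its own pair of barriers. The barrier in electronic energy above the separated molecules at B3LYP-D3(BJ)/def2-SVP in the gas phase for the difluoromethyl member, -1.7 kcal/mol, is higher than that for the cyanomethyl member, -3.3 kcal/mol.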